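Two bonds have to be made in `N#CC[N:3]=[N+:9]=[N-:1].c1coc([C:2]#[CH:7])c1>>N#CC[n:3]1[n:9][n:1][c:2](-c2ccco2)[cH:7]1`: N3-C7 and N1-C2. None of the drawn bonds breaks outright. N9-N1 and C7-C2 remain bonds between the same atoms, and both end up inside the new ring. The step drawn here, read from left to right, is a 1,3-dipolar cycloaddition of an azide to an alkyne.

Which end of each molecule goes where? In the azide, N3 carries the methylene group with its cyano group, N9 is the central nitrogen with the formal positive charge, and N1 is the terminal nitrogen with the formal negative charge. In the alkyne, C7 is the terminal carbon and bears the hydrogen, while C2 bears the furan ring. The drawing joins N3 to C7 and N1 to C2, so the substituted nitrogen meets the terminal carbon. The cyano group and the furan ring take no part in the drawn bond changes.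

What ring results? Reading round the product gives N3, N9, N1, C2, C7 and back to N3: a five-membered ring of three nitrogens and two carbons. N3 keeps its methylene group, C2 its furan ring and C7 its hydrogen.

Where do the structures of the path come from? The saddle point and the minima on both sides were optimised at B3LYP-D3(BJ)/def2-SVP, in gas phase. Every other level named here is a single point on those structures. Unless something else is named, an energy here is an electronic energy at B3LYP-D3(BJ)/def2-SVP in the gas phase and a barrier is counted from the separated molecules.

What does a change of level do to the barrier of this one saddle point? In B3LYP-D3(BJ)/6-31G(d) the functional stays and the basis set is another one. Set against B3LYP-D3(BJ)/def2-SVP, B3LYP-D3(BJ)/6-31G(d)//B3LYP-D3(BJ)/def2-SVP moves the barrier, counted from the separated molecules, by 0.8 kcal/mol: the two values count as about the same; both barriers are in electronic energy in the gas phase. In ωB97X-D/def2-TZVP the functional and the basis set are both other ones. Set against B3LYP-D3(BJ)/def2-SVP, ωB97X-D/def2-TZVP//B3LYP-D3(BJ)/def2-SVP raises the barrier, counted from the separated molecules, by 8.0 kcal/mol; both barriers are in electronic energy in the gas phase.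

How high, then, does the barrier stand at each level? One set of structures, the saddle point and the minima on both sides as optimised at B3LYP-D3(BJ)/def2-SVP, gives a barrier in electronic energy above the separated molecules in the gas phase of 12.9 kcal/mol at B3LYP-D3(BJ)/def2-SVP, 12.1 kcal/mol at B3LYP-D3(BJ)/6-31G(d) and 20.9 kcal/mol at ωB97X-D/def2-TZVP.

What energy separates the two sides of the step? The calculation finds a -75.5 kcal/mol reaction energy between the separate, relaxed molecules of the two sides, in electronic energy at B3LYP-D3(BJ)/def2-SVP in the gas phase. Next comes a -76.4 kcal/mol reaction energy between the separate, relaxed molecules of the two sides, in electronic energy at B3LYP-D3(BJ)/6-31G(d)//B3LYP-D3(BJ)/def2-SVP in the gas phase. Last comes a -74.3 kcal/mol reaction energy between the separate, relaxed molecules of the two sides, in electronic energy at ωB97X-D/def2-TZVP//B3LYP-D3(BJ)/def2-SVP in the gas phase.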